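`CO[CH:7]=[C:3]=O.CC(C)C=[C:2]=[O:6]`

Two new bonds have to be made, C7-C2 and C3-O6, and in the same step C7-C3 drops to a single bond and C2-O6 drops to a single bond. These four atoms come from two molecules. One is methoxyketene, `CO[CH:7]=[C:3]=O`: C7 is its terminal carbon, carrying one hydrogen and a methoxy group, and C3 is its central carbon, double bonded to C7 and to an oxygen that carries no label. The other is isopropylketene, `CC(C)C=[C:2]=[O:6]`: C2 is its central carbon, double bonded to O6 and to a carbon that bears one hydrogen and the isopropyl group.

Read this way, the methoxy-bearing end of methoxyketene meets the central carbon of isopropylketene, while the central carbon of methoxyketene meets the oxygen of isopropylketene. The unlabelled oxygen of methoxyketene takes part in neither new bond. The double bond between C2 and the isopropyl-bearing carbon is drawn on both sides of the reaction.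

The product is `CO[C@H:7]1[C:3](=O)[O:6]/[C:2]1=C\C(C)C`. It holds a four-membered ring of three carbons and one oxygen. Going round the ring, the atoms are C7, C3, O6 and C2. C3 is a carbonyl carbon in the product, with its unlabelled oxygen outside the ring, and together with O6 it forms a lactone inside the ring. The methoxy group and the hydrogen stay on C7, which stands between C3 and C2 and is drawn as a stereocentre of one defined configuration. C2 carries no hydrogen; it is bonded to O6 and C7 in the ring and holds the exocyclic double bond, drawn with a defined geometry. The isopropyl group ends up on the outer carbon of that double bond, outside the ring, and the methoxy group ends up on a ring atom.

For this reaction's class there is a card, counted over 35 reactions that we computed ourselves; as drawn, each is a [2+2] cycloaddition of two ketenes to a 4-alkylidene beta-lactone (the diketene type), and each has a path that joins its two ends; all of them pair two monosubstituted ketenes, have an acceptor group, an alkyl group or a group bound through O, N, S or Se as their varied group, and have 11 to 14 non-hydrogen atoms in all. Energies are electronic energies at ωB97M-V/def2-TZVP//B3LYP-D3(BJ)/def2-SVP in the gas phase; a barrier counts from the separated molecules. The card's median barrier is 18.5 kcal/mol, and eight of ten of its barriers lie between 11.2 kcal/mol and 25.5 kcal/mol. With each member left out in turn, the median of the others misses its barrier by 4.8 kcal/mol on the mean and comes within two kcal/mol for 26% of them. Made without this reaction, the estimate is 18.9 kcal/mol. Computed for this reaction itself, the barrier is 14.8 kcal/mol. That lies inside the span of the card's middle eight tenths. The estimate missed by 4.1 kcal/mol, too high; that is smaller than the card's mean error of 4.8 kcal/mol. At the saddle point, for C7-C2 the card's middle eight tenths run from 1.63 Å to 1.89 Å, the card's estimate is 1.71 Å, the calculated length 1.95 Å; for C3-O6 the card's middle eight tenths run from 2.35 Å to 2.48 Å, the card's estimate is 2.41 Å, the calculated length 2.39 Å. Judged by how far the bond changes have come, the transition state is early.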